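What does replacing the phenoxy group of `[N-]=[N+]=NC(=O)CCOc1ccccc1` by the ethoxycarbonyl group of `CCOC(=O)CCC(=O)N=[N+]=[N-]` do to the barrier for loss of dinitrogen? The phenoxy member runs as `O=[C:7]([N:8]=[N+:5]=[N-:1])[CH2:4]COc1ccccc1>>[N:1]#[N:5].O=[C:7]=[N:8][CH2:4]COc1ccccc1`. In both structures C7 is the acyl carbon: it carries the carbonyl oxygen, the azide nitrogen N8 and the methylene carbon C4. Beyond C4 stands a second methylene carbon, and this carbon bears the group that differs. Neither group sits on a reacting atom or next to one; one carbon lies between each group and C4. In both members C4-N8 forms while C4-C7 and N8-N5 break, in the same step. N5 and N1 leave as dinitrogen, and an isocyanate remains.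

The forecaster reasoned that C4 would act as a nucleophile toward N8 while C4-C7 would break. The forecaster reasoned that the barrier would rise as C4 became poorer in electrons. The forecaster argued that both groups would withdraw by induction from that distance. The forecaster expected the phenoxy oxygen to withdraw slightly more strongly than the ester group. The forecaster concluded that the two barriers would come out about the same, with the ethoxycarbonyl member marginally lower.

Barriers are counted from the reactant at its lowest located minimum; unless something else is named they are given in electronic energy, in the gas phase, at ωB97M-V/def2-TZVP//B3LYP-D3(BJ)/def2-SVP. The blind forecast that the two barriers would come out about the same does not hold: the barrier in electronic energy above the reactant at its lowest located minimum at ωB97M-V/def2-TZVP//B3LYP-D3(BJ)/def2-SVP in the gas phase for the ethoxycarbonyl member, 29.4 kcal/mol, is higher than that for the phenoxy member, 27.1 kcal/mol. In the calculation, the barrier in electronic energy above the reactant at its lowest located minimum at ωB97M-V/def2-TZVP//B3LYP-D3(BJ)/def2-SVP in the gas phase of the ethoxycarbonyl member lies 2.3 kcal/mol above that of the phenoxy member. The blind forecast of 0.4 kcal/mol for the gap between the two barriers in electronic energy above the reactant at its lowest located minimum at ωB97M-V/def2-TZVP//B3LYP-D3(BJ)/def2-SVP in the gas phase came out 1.9 kcal/mol too small.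

Now the transition states. Charges are IAO charges and bond orders are Wiberg bond orders in the IAO basis, at B3LYP-D3(BJ)/def2-SVP. The transition state is early in both members. The varied group stands one carbon from C4, and the questions are then the two bonds at that carbon. C4-N8 is the new bond there, and it can be set against N8-N5. At the transition state of the phenoxy member, C4-N8 is less advanced than N8-N5, and at the transition state of the ethoxycarbonyl member, C4-N8 is less advanced than N8-N5. Then comes the breaking bond C4-C7, set against the same N8-N5. At the transition state of the phenoxy member, N8-N5 is further along than C4-C7, and at the transition state of the ethoxycarbonyl member, C4-C7 is less advanced than N8-N5. On the carbon that moves, the calculation places -0.26 e on C4 at the transition state of the phenoxy member and -0.24 e on C4 at the transition state of the ethoxycarbonyl member. For the remaining quantities at the saddle point, the two members are about the same in the mean share of their change in bond order that the three forming and breaking bonds have made, the charge on C7, the charge on N8, the charge on N5 and the synchronicity, all at the transition state. The computed step ends at the separate products: the reaction energy in electronic energy between the separate, relaxed molecules of the two sides at ωB97M-V/def2-TZVP//B3LYP-D3(BJ)/def2-SVP in the gas phase for the phenoxy member, -54.4 kcal/mol, is lower than that for the ethoxycarbonyl member, -50.8 kcal/mol. The level used for the geometries closes the answer: the barrier in electronic energy above the reactant at its lowest located minimum at B3LYP-D3(BJ)/def2-SVP in the gas phase for the ethoxycarbonyl member, 37.5 kcal/mol, is higher than that for the phenoxy member, 35.6 kcal/mol.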